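`[CH:1]#[N+:7][CH2-:3].C[N:4]=[CH2:5]`

What does putting an ethyl group in place of the hydrogen on C1 do to the step `[CH:1]#[N+:7][CH2-:3].C[N:4]=[CH2:5]>>C[N:4]1[CH2:3][N:7]=[CH:1][CH2:5]1`, which then becomes `CC[C:1]#[N+:7][CH2-:3].C[N:4]=[CH2:5]>>CC[C:1]1=[N:7][CH2:3][N:4](C)[CH2:5]1`?

Both reactions share the partner `[CH2:5]=[N:4]C` and the same chain of C1, N7 and C3. In both, C1-C5 forms, C3-N4 forms, C1-N7 drops from a triple to a double bond and C5-N4 drops to a single bond. The products `C[N:4]1[CH2:5][CH:1]=[N:7][CH2:3]1` and `CC[C:1]1=[N:7][CH2:3][N:4](C)[CH2:5]1` each hold a five-membered ring. What differs is the group on C1: hydrogen in one member, ethyl in the other. C1 gains a bond in this step, and the change sits on that very atom. C3 lies two bonds away from C1, across N7. What happens to the barrier? At the transition state, how long are the two new bonds, and what charge sits on the ends of the chain?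

For the energies, the level is ωB97M-V/def2-TZVP//B3LYP-D3(BJ)/def2-SVP in the gas phase and the energies are given in electronic energy, unless something else is named; a barrier is counted from the separated molecules. In the calculation, from the hydrogen member to the ethyl member the barrier in electronic energy above the separated molecules at ωB97M-V/def2-TZVP//B3LYP-D3(BJ)/def2-SVP in the gas phase goes down by 1.1 kcal/mol, from 6.1 kcal/mol to 5.0 kcal/mol.

Now the two transition states. Here, by bond order is meant the Wiberg bond order in the IAO basis, by charge the IAO charge, at B3LYP-D3(BJ)/def2-SVP. The transition state is early in both members. The bond to look at next is C1-C5, which starts at the atom carrying the ethyl group. How do the two members stand there, and at the partner atoms C5 and N4? The two members are about the same in the C1-C5 distance, the charge on C5 and the charge on N4, all at the transition state. C3-N4 is the other new bond, at the opposite end of the chain. How long is it? C3-N4 at the transition state of the hydrogen member, 2.32 Å, is shorter than that bond at the transition state of the ethyl member, 2.40 Å. How do the two new bonds stand against each other in the hydrogen member? At the transition state of the hydrogen member, C1-C5 and C3-N4 are about equally far along.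

The charges on the chain come next. At C1, the charge on C1 at the transition state of the hydrogen member, -0.14 e, is more negative than that at the transition state of the ethyl member, 0.03 e. C3 carries a charge of -0.16 e on C3 at the transition state of the hydrogen member and a charge of -0.18 e on C3 at the transition state of the ethyl member.

Where does each step end? The reaction energy in electronic energy between the separate, relaxed molecules of the two sides at ωB97M-V/def2-TZVP//B3LYP-D3(BJ)/def2-SVP in the gas phase for the hydrogen member, -67.6 kcal/mol, is higher than that for the ethyl member, -70.0 kcal/mol.

A second pair of barriers belongs beside the one already given: the barrier in electronic energy above the separated molecules at B3LYP-D3(BJ)/def2-SVP in the gas phase for the ethyl member, 2.6 kcal/mol, is lower than that for the hydrogen member, 4.0 kcal/mol.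

How does the C3-N4 distance at the transition state go with the barrier in this pair?

In this pair the lower barrier in electronic energy above the separated molecules at ωB97M-V/def2-TZVP//B3LYP-D3(BJ)/def2-SVP in the gas phase goes with the longer C3-N4 distance at the transition state.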